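`C[C:8]1=[C:3](C)[C@H:7](C2CC2)[C:6]1=O`

I start with the ring. The reactant is a four-membered ring. C6 is the carbonyl carbon. C7 stands next to it and carries one hydrogen and a cyclopropyl group. C3 and C8 share the ring double bond, and each of them carries a methyl group. C8 is bonded to C6, and C3 is bonded to C7.

Now the step as drawn: `C[C:8]1=[C:3](C)[C@H:7](C2CC2)[C:6]1=O>>C[C:8](/[C:3](C)=[CH:7]/C1CC1)=[C:6]=O`. As drawn, from left to right, this step is an electrocyclic ring opening of a cyclobutenone to a vinylketene.

I read the bonds off the two sides. C6-C7 breaks. C3-C7 rises to a double bond. C8-C3 drops to a single bond. C6-C8 rises to a double bond, and C6 keeps its oxygen. The product has lost the four-membered ring.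

Three questions are open. How high is the saddle point on this path? Which number do I call the barrier, once the kind of energy changes? Where does the step end, measured against the reactant?

I fix my convention: here the level is ωB97M-V/def2-TZVP//B3LYP-D3(BJ)/def2-SVP in the gas phase, energies are told in electronic energy and a barrier is measured from the reactant at its lowest located minimum, save where something else is named. I begin with the bare electronic energy. The calculation finds a 30.5 kcal/mol barrier above the reactant at its lowest located minimum, in electronic energy at ωB97M-V/def2-TZVP//B3LYP-D3(BJ)/def2-SVP in the gas phase.

Next I bring in zero-point energy. The step then carries a 28.6 kcal/mol barrier above the reactant at its lowest located minimum, in electronic energy with zero-point energy at ωB97M-V/def2-TZVP//B3LYP-D3(BJ)/def2-SVP in the gas phase.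

Enthalpy is my next stop. Here the step shows a 28.8 kcal/mol barrier above the reactant at its lowest located minimum, in enthalpy at ωB97M-V/def2-TZVP//B3LYP-D3(BJ)/def2-SVP in the gas phase.

Now the free energy. The free energy of activation is the difference in free energy between the saddle point and the reactant, and it is the quantity that enters a rate expression. For this step I write down a 27.7 kcal/mol barrier above the reactant at its lowest located minimum, in free energy (harmonic, 1 atm) at ωB97M-V/def2-TZVP//B3LYP-D3(BJ)/def2-SVP in the gas phase. I also note that the barrier, counted from the reactant at its lowest located minimum, falls by 2.8 kcal/mol when free energy (harmonic, 1 atm) takes the place of electronic energy at B3LYP-D3(BJ)/def2-SVP in the gas phase.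

I change the treatment of the low modes. The step now has a 28.2 kcal/mol barrier above the reactant at its lowest located minimum, in free energy (low modes after Grimme, 1 atm) at ωB97M-V/def2-TZVP//B3LYP-D3(BJ)/def2-SVP in the gas phase. On that treatment, the barrier, counted from the reactant at its lowest located minimum, falls by 2.3 kcal/mol when free energy (low modes after Grimme, 1 atm) takes the place of electronic energy at B3LYP-D3(BJ)/def2-SVP in the gas phase.

The standard state comes at the end of this list. I change it for the harmonic free energy and write down a 27.7 kcal/mol barrier above the reactant at its lowest located minimum, in free energy (harmonic, 1 M) at ωB97M-V/def2-TZVP//B3LYP-D3(BJ)/def2-SVP in the gas phase. I change it for the low-mode treatment and write down a 28.2 kcal/mol barrier above the reactant at its lowest located minimum, in free energy (low modes after Grimme, 1 M) at ωB97M-V/def2-TZVP//B3LYP-D3(BJ)/def2-SVP in the gas phase.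

Where does the step lead? The step has a reaction energy of 7.3 kcal/mol between the minima at the two ends of the path, in electronic energy at ωB97M-V/def2-TZVP//B3LYP-D3(BJ)/def2-SVP in the gas phase. It also has a reaction energy of 5.3 kcal/mol between the minima at the two ends of the path, in electronic energy at B3LYP-D3(BJ)/def2-SVP in the gas phase.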